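Notes to self on a group shift between two nitrogens. The forecaster could see the drawn structures, the list of bonds that change, the level and the medium. It saw no length, no bond order and no energy from the calculation.

The reaction is `[H]/N=[C:4](/N)[N:3](O)/[C:2](N)=[N:7]\C>>[H]/N=[C:4](/N)[N:7](C)/[C:2](N)=[N:3]/O`. Reading the drawing: in the reactant C4 carries an imine nitrogen and an amino group and is bonded to N3, and N3 also bears the hydroxyl group and is bonded to C2. C2 has its own amino group and a double bond to N7, which bears the methyl group. In the product C4 is bonded to N7, and the double bond of C2 goes to N3. So C4-N7 forms and N3-C4 breaks. N3-C2 rises to a double bond, and C2-N7 drops to a single bond. The four reacting atoms C4, N3, C2 and N7 make a ring of four atoms at the transition state.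

Now the forecast. The forecaster pictured C4 bridging N3 and N7 in that ring, with C2 at the opposite corner. It reasoned that the nitrogens on C4 could spread positive charge, so that the migrating carbon should be stabilised between two nitrogens sharing negative charge. The forecaster thought the lone pair on N7 would attack C4, and it thought the hydroxyl group would help the departing N3. The forecaster argued that a four-centre arrangement around such a carbon should still be costly, so it expected the barrier to stay high despite that stabilisation. The forecaster judged the two nitrogens to be much alike and the two sides to be close in energy, so it expected a central transition state. For the lengths, the forecaster reasoned that N3 would hold C4 more tightly, so it guessed the breaking bond shorter than the forming one.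

Then the calculation. At the saddle point geometry, C4-N7 at the transition state, 1.84 Å, and N3-C4, 1.84 Å, are about the same. A word on definitions for what comes next: by bond order is meant the Wiberg bond order in the IAO basis, by charge the IAO charge, at B3LYP-D3(BJ)/def2-SVP on the data set's geometries. The calculation gives a C4-N7 bond order of 0.48 at the transition state and an N3-C4 bond order of 0.49. For the two amidine bonds it gives an N3-C2 bond order of 1.25 and a C2-N7 bond order of 1.44. On how far each has come: C4-N7 has made 46% of its change in bond order, and N3-C4 has made 53% of its change in bond order. The charges come out as a charge of 0.38 e on C4, a charge of -0.21 e on N3 and a charge of -0.27 e on N7.

For the energies, the convention: barriers are counted from the reactant as the data set optimised it on its own; unless something else is named they are given in electronic energy, in the gas phase, at B3LYP-D3/TZVP. The energies are the RGD1 data set's own, at B3LYP-D3/TZVP; the set assigned the saddle point to this reaction with a trained classifier and reports no path followed from it at a DFT level; bond orders and charges are ours, at B3LYP-D3(BJ)/def2-SVP on the data set's geometries. The calculation gives a 43.0 kcal/mol barrier in electronic energy at B3LYP-D3/TZVP in the gas phase (above the reactant as the data set optimised it on its own). Between the two sides it gives a reaction energy of -5.2 kcal/mol in electronic energy at B3LYP-D3/TZVP in the gas phase (between the molecules of the two sides, each as the data set optimised it on its own). At this level the calculation makes the step more downhill than the forecaster's guess of sides close in energy. For the back reaction it gives a reverse barrier of 48.2 kcal/mol in electronic energy at B3LYP-D3/TZVP in the gas phase (above the product as the data set optimised it on its own).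

Verdicts, item by item. On the forming bond: the blind forecast of 1.97 Å for C4-N7 at the transition state came out 0.13 Å too long, which counts as a hit. On the breaking bond: the forecast of 1.90 Å for N3-C4 came out 0.06 Å too long, which counts as a hit. On the look of the saddle point: the blind forecast that the transition state would be central holds: this is a central transition state. On the height: the blind forecast of 38.0 kcal/mol for the barrier in electronic energy at B3LYP-D3/TZVP in the gas phase (above the reactant as the data set optimised it on its own) came out 5.0 kcal/mol too low.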